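The bonds to be made and broken carry their labels in the drawing: `CCOC(=O)[C@:2]1([N+:1](=[O:3])[O-:4])CCCC[CH2:5]1>>CCOC(=O)[C:2]1=[CH:5]CCCC1.[N:1](=[O:3])[OH:4]`. The step drawn here, read from left to right, is a five-centre loss of nitrous acid from a nitroalkane. H5-O4 is the bond to make; H5-C5 and C2-N1 are the two to break. On the left stands one molecule, a cyclohexane ring with an ethyl ester and a nitro group on the same ring carbon. That carbon is C2, which is bonded to N1 of the nitro group, to the carbonyl carbon of the ester and to two ring carbons. Its ring neighbour C5 is a methylene carbon, holding H5 and one other hydrogen. In the nitro group, N1 bears the formal positive charge, O3 is double-bonded to it, and O4 is single-bonded to it and bears the formal negative charge. Read along the bonds, H5, C5, C2, N1 and O4 make a chain, and the new bond joins its two ends. On the right stand two molecules. One is a cyclohexene with the ethyl ester on C2: C5-C2 rises to a double bond in the ring, and C5 bears one hydrogen. The other is nitrous acid, with a neutral N1 double-bonded to O3 and single-bonded to O4, and with the former H5 on O4.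

A reaction energy is the difference between the separate, relaxed molecules of the two sides; the comparison is of electronic energies in the gas phase; one set of geometries, optimised at B3LYP-D3(BJ)/def2-SVP, serves both levels. From B3LYP-D3(BJ)/def2-SVP to B3LYP-D3(BJ)/def2-TZVP this step's reaction energy goes from 21.4 kcal/mol to 14.0 kcal/mol; the shift is -7.4 kcal/mol. Within the class, over 66 counted steps, the shift has its median at -6.1 kcal/mol; -7.0 kcal/mol to -5.4 kcal/mol holds eight of ten; this step is among those counted and lies under that span. With a further step of this class in hand, take 6.1 kcal/mol off its reaction energy at B3LYP-D3(BJ)/def2-SVP to estimate the one at B3LYP-D3(BJ)/def2-TZVP, with a margin of 0.9 kcal/mol, that span's farthest reach from its median; what the margin covers is the shift's spread among the counted steps, not the error of either level. Applied to this step, the rule turns 21.4 kcal/mol into 15.3 kcal/mol (less 6.1 kcal/mol), where B3LYP-D3(BJ)/def2-TZVP gives 14.0 kcal/mol; the two values lie 1.3 kcal/mol apart, outside the margin.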